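How far can somebody get with this reaction from the structures alone, and what does the calculation then say, point by point?

Let us begin with what the forecaster could see, and what not. It saw the structures, the bonds that change, the level and the medium; it saw no number from the calculation, neither an energy nor a length. Here is the step: `CO[c:1]1[cH:8][cH:3]c(=O)o[cH:2]1.C[C:5]#[C:7]C>>CO[C:1]1=[CH:8][C@@H:3]2C(=O)O[C@H:2]1[C:7](C)=[C:5]2C`. The step drawn here, read from left to right, is a Diels-Alder reaction of a 2-pyrone with an alkyne. Partner A is `CO[c:1]1[cH:8][cH:3]c(=O)o[cH:2]1`, which bears C1, C2, C3 and C8, and partner B is `C[C:5]#[C:7]C`, which bears C5 and C7.

Read the drawing slowly. The six-membered ring of partner A holds C1, C8, C3 and C2, along with a ring oxygen and a carbonyl carbon. C1 bears the methoxy group, C2 stands next to the ring oxygen, and C3 stands next to the carbonyl carbon. Partner B is a triple bond between C5 and C7, with a methyl group on each carbon. Two bonds form, C3-C5 and C2-C7, and the product has a double bond between C1 and C8 and another between C5 and C7.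

Now follow the forecaster. The forecaster reasoned that the symmetric alkyne would leave any difference between the new bonds to the ring. It reasoned that the methoxy group on C1 would push electron density onto C2. It thought, probably mistakenly, that C3 would be the electron-poor end of the ring; in a pyrone this is usually the oxygen-bearing end, here C2. The forecaster expected C2-C7 to be the shorter of the two bonds at the saddle point, with C3-C5 somewhat longer. For the cost of the step, the forecaster argued that the methyl groups would offer no activation. It reasoned that the ring would give up part of its stabilization on the way to the saddle point. It expected both factors to push the electronic barrier upward, and it expected the lost freedom of two molecules becoming one to add a penalty in free energy. The forecaster judged the transition state to be neither early nor late but central.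

Now to the calculation, starting with the geometry. The path has a single stage, and its saddle point has a single imaginary frequency of 455i cm-1. At the ring's oxygen-bearing end, the optimised structure has C2-C7 measuring 2.11 Å at the transition state. The forecast of 2.15 Å for C2-C7 is 0.04 Å longer than the calculated value and counts as a hit. At the carbonyl end, the saddle point has C3-C5 measuring 2.41 Å. The forecast of 2.32 Å for C3-C5 is 0.09 Å shorter than the calculated value and counts as a hit. For comparison, the finished product has C3-C5 measuring 1.54 Å at the product end of the path and C2-C7 measuring 1.53 Å.

Next comes the cost. Barriers are counted from the separated molecules; unless something else is named they are given in free energy (harmonic, 1 atm), in the gas phase, at ωB97X-D/def2-TZVP//B3LYP-D3(BJ)/def2-SVP. The frontier orbitals come in here: the gap from the HOMO of partner A to the LUMO of partner B at B3LYP-D3(BJ)/def2-SVP, 7.6 eV, is larger than the gap from the HOMO of partner B to the LUMO of partner A at B3LYP-D3(BJ)/def2-SVP, 4.8 eV. The climb can then be split into what each partner pays for its shape at the saddle point and the interaction between them. The 20.8 kcal/mol of electronic energy to distort partner A, the 15.3 kcal/mol of electronic energy to distort partner B and the electronic interaction energy of -16.9 kcal/mol between them add up to the barrier of 19.2 kcal/mol in electronic energy above the separated molecules at B3LYP-D3(BJ)/def2-SVP in the gas phase. Of the two distortions, the electronic distortion energy of partner B at B3LYP-D3(BJ)/def2-SVP in the gas phase, 15.3 kcal/mol, is smaller than that of partner A, 20.8 kcal/mol. For the climb in free energy, the calculation arrives at a barrier in free energy (harmonic, 1 atm) above the separated molecules at ωB97X-D/def2-TZVP//B3LYP-D3(BJ)/def2-SVP in the gas phase that comes to 40.3 kcal/mol. The blind forecast of 36.0 kcal/mol for the barrier in free energy (harmonic, 1 atm) above the separated molecules at ωB97X-D/def2-TZVP//B3LYP-D3(BJ)/def2-SVP in the gas phase lies 4.3 kcal/mol under the calculated value. Over the whole step, the calculation has a reaction energy of -21.9 kcal/mol in free energy (harmonic, 1 atm) between the separate, relaxed molecules of the two sides at ωB97X-D/def2-TZVP//B3LYP-D3(BJ)/def2-SVP in the gas phase.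

One question remains: what does the transition state look like? The bond orders are of Wiberg's kind, in the IAO basis and the charges are IAO charges, at B3LYP-D3(BJ)/def2-SVP. The saddle point has C2-C7 with a bond order of 0.39 at the transition state and C3-C5 with a bond order of 0.25. Within partner A, the ring has C8-C1 with a bond order of 1.38, C3-C8 with a bond order of 1.42 and C1-C2 with a bond order of 1.28. Partner B has C5-C7 with a bond order of 2.37. And how far have the new bonds come? C2-C7 has made 39% of its change in bond order, and C3-C5 has made 26% of its change in bond order. On average the two forming bonds stand at 33% of their change in bond order. The blind forecast that the transition state would be central does not hold: the transition state is early.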